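How high is the barrier of `c1ccc([N-:7][N+:8]#[CH:3])cc1.c1coc(C[C:2]#[CH:1])n1>>c1ccc(-[n:7]2[n:8][cH:3][c:2](Cc3ncco3)[cH:1]2)cc1`, and how much does that number depend on the level of theory?

Start with the bonds. Two new bonds have to be made, C3-C2 and N7-C1, and no bond has to break. C3-N8 and C2-C1 are both drawn triple on the left, and on the right both stand as bonds of the new ring. The first molecule brings the chain of N7, N8 and C3, with the phenyl group on N7. N7 carries the formal negative charge and N8 the positive one. The second molecule brings the alkyne carbons C2 and C1, with the methylene link to the oxazole ring on C2. The product holds one new five-membered ring with its two nitrogens side by side, and its drawing shows no formal charges.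

As drawn, from left to right, this step is a 1,3-dipolar cycloaddition of a nitrile imine to an alkyne.

The saddle point and the minima on both sides were optimised at B3LYP-D3(BJ)/def2-SVP. Every other level in this answer is a single point on those geometries. What does going to each of those levels do to the barrier? And what barrier stands at each one? One convention comes before any energy: unless something else is named, an energy here is an electronic energy at B3LYP-D3(BJ)/def2-SVP in the gas phase, and a barrier is counted from the separated molecules.

Take the shifts, beginning with the two levels that share one functional, one basis set and then the other. From B3LYP-D3(BJ)/def2-SVP to M06-2X/6-31G(d)//B3LYP-D3(BJ)/def2-SVP the barrier, counted from the separated molecules, rises by 2.0 kcal/mol; both barriers are in electronic energy in the gas phase. With the second basis set, from B3LYP-D3(BJ)/def2-SVP to M06-2X/6-311+G(d,p)//B3LYP-D3(BJ)/def2-SVP the barrier, counted from the separated molecules, rises by 3.6 kcal/mol; both barriers are in electronic energy in the gas phase. Now the remaining functional, again one basis set at a time. From B3LYP-D3(BJ)/def2-SVP to PBE0-D3(BJ)/def2-SVP//B3LYP-D3(BJ)/def2-SVP the barrier, counted from the separated molecules, moves by 0.4 kcal/mol, which counts as about the same; both barriers are in electronic energy in the gas phase. With its second basis set, from B3LYP-D3(BJ)/def2-SVP to PBE0-D3(BJ)/def2-TZVP//B3LYP-D3(BJ)/def2-SVP the barrier, counted from the separated molecules, rises by 2.0 kcal/mol; both barriers are in electronic energy in the gas phase.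

Now the heights themselves, beginning at the level of the geometry, where the calculation gives a 3.2 kcal/mol barrier in electronic energy above the separated molecules at B3LYP-D3(BJ)/def2-SVP in the gas phase. The first single point carries a 5.2 kcal/mol barrier in electronic energy above the separated molecules at M06-2X/6-31G(d)//B3LYP-D3(BJ)/def2-SVP in the gas phase. The next one has a 6.8 kcal/mol barrier in electronic energy above the separated molecules at M06-2X/6-311+G(d,p)//B3LYP-D3(BJ)/def2-SVP in the gas phase. The third single point yields a 2.8 kcal/mol barrier in electronic energy above the separated molecules at PBE0-D3(BJ)/def2-SVP//B3LYP-D3(BJ)/def2-SVP in the gas phase. The fourth stands at a 5.2 kcal/mol barrier in electronic energy above the separated molecules at PBE0-D3(BJ)/def2-TZVP//B3LYP-D3(BJ)/def2-SVP in the gas phase.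

What remains is the far end of the step, the product with its new ring. For the whole change from the two molecules to that ring, the computed result is a reaction energy in electronic energy between the separate, relaxed molecules of the two sides at B3LYP-D3(BJ)/def2-SVP in the gas phase that comes to -108.8 kcal/mol. In the order used above, the first single point has a reaction energy in electronic energy between the separate, relaxed molecules of the two sides at M06-2X/6-31G(d)//B3LYP-D3(BJ)/def2-SVP in the gas phase that comes to -114.7 kcal/mol. The next one carries a reaction energy in electronic energy between the separate, relaxed molecules of the two sides at M06-2X/6-311+G(d,p)//B3LYP-D3(BJ)/def2-SVP in the gas phase that comes to -108.5 kcal/mol. The third yields a reaction energy in electronic energy between the separate, relaxed molecules of the two sides at PBE0-D3(BJ)/def2-SVP//B3LYP-D3(BJ)/def2-SVP in the gas phase that comes to -119.7 kcal/mol. The fourth has a reaction energy in electronic energy between the separate, relaxed molecules of the two sides at PBE0-D3(BJ)/def2-TZVP//B3LYP-D3(BJ)/def2-SVP in the gas phase that comes to -113.1 kcal/mol.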